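The question: for `F[C:8]1=[CH:4]CCC1.CC(C)[C:2](=[O:6])[O:9][OH:3]>>F[C@@:8]12CCC[C@@H:4]1[O:3]2.CC(C)[C:2]([OH:6])=[O:9]`, how high is the barrier of this step, how long are the changing bonds at the transition state, and what does that transition state look like?

The forecaster could see the structures, the bonds that change, the level and the medium; it could see no number of the calculation. As drawn, from left to right, this step is an epoxidation of an alkene by a peracid (the Prilezhaev reaction). Partner A is `F[C:8]1=[CH:4]CCC1`, which bears C4 and C8, and partner B is `CC(C)[C:2](=[O:6])[O:9][OH:3]`, which bears H3, C2, O3, O6 and O9. Partner A is a five-membered ring bearing one fluorine. The fluorine stands on C8, and the double bond joins C8 to C4. An isopropyl group stands on C2 of partner B. The drawing demands three new bonds, C8-O3, C4-O3 and H3-O6, and two lost bonds, O3-H3 and O3-O9.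

The forecaster reasoned that the fluorine on C8 would lower the nucleophilicity of the double bond and make the transfer somewhat slower. The forecaster expected the isopropyl group on C2 to make the peracid a slightly weaker electrophile. The forecaster judged the barrier from these effects. The forecaster reasoned that O3-O9 should be stretched beyond its resting length and stop short of breaking because the transfer of oxygen to the carbons would be only partly done. The forecaster thought the proton should be only partly transferred with O3-H3 lengthened a little. The forecaster concluded that the transition state would be central because it should look neither very much like the reactants nor very much like the products.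

Now the calculation. The path has a single stage, and its saddle point has a single imaginary frequency of 394i cm-1. Next comes the height of the climb. Unless something else is named, barriers are counted from the separated molecules and given in enthalpy, in the gas phase, at ωB97M-V/def2-TZVP//B3LYP-D3(BJ)/def2-SVP. Level after level on the same structures (the saddle point and the minima on both sides, from B3LYP-D3(BJ)/def2-SVP), the barrier in enthalpy above the separated molecules in the gas phase reads 8.7 kcal/mol at B3LYP-D3(BJ)/def2-SVP, 25.0 kcal/mol at M06-2X/def2-TZVP, 18.2 kcal/mol at ωB97X-D/6-311+G(d,p), 21.0 kcal/mol at ωB97X-D/def2-TZVP and 20.8 kcal/mol at ωB97M-V/def2-TZVP. The blind forecast of 17.0 kcal/mol for the barrier in enthalpy above the separated molecules at ωB97M-V/def2-TZVP//B3LYP-D3(BJ)/def2-SVP in the gas phase came out 3.8 kcal/mol too low.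

Bending the two molecules into their shapes at the saddle point has its price: the electronic distortion energy of partner B at B3LYP-D3(BJ)/def2-SVP in the gas phase, 27.4 kcal/mol, is larger than that of partner A, 1.5 kcal/mol. Against that stands an electronic interaction energy of -19.7 kcal/mol between the two distorted partners at the transition state at B3LYP-D3(BJ)/def2-SVP in the gas phase. Among the frontier orbitals, the gap from the HOMO of partner A to the LUMO of partner B at B3LYP-D3(BJ)/def2-SVP, 6.2 eV, is smaller than the gap from the HOMO of partner B to the LUMO of partner A at B3LYP-D3(BJ)/def2-SVP, 8.4 eV. The whole step comes to a reaction energy of -55.8 kcal/mol between the separate, relaxed molecules of the two sides, in enthalpy at ωB97M-V/def2-TZVP//B3LYP-D3(BJ)/def2-SVP in the gas phase.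

The peroxide bond is the next matter. Starting from O3-O9 at 1.43 Å at the reactant end of the path, the structure reaches O3-O9 at 1.85 Å at the transition state. The forecast of 1.85 Å for O3-O9 came out exactly right, which counts as a hit.

At the proton, the optimised structure has O3-H3 at 1.02 Å and H3-O6 at 1.61 Å. The forecast of 1.45 Å for H3-O6 came out 0.16 Å too short.

For the new ring, C8-O3 at the transition state, 2.11 Å, is longer than C4-O3, 2.07 Å.

There remains the look of the transition state. Here the bond orders are of Wiberg's kind, in the IAO basis and the charges are IAO charges, at B3LYP-D3(BJ)/def2-SVP. Between the two molecules, partner A has given up 0.37 e of charge at the transition state. O3-O9 has covered 49% of the way to its product bond order at the transition state, while C4-O3 has covered 36% of the way to its product bond order. C8-O3 has covered 27% of the way to its product bond order, and H3-O6 has covered 13% of the way to its product bond order. O3-H3 has covered 11% of the way to its product bond order. On average the several forming and breaking bonds stand at 27% of their change in bond order. The blind forecast that the transition state would be central does not hold: this is an early transition state.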